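Notes to self: bonds first. On this drawing, `O=[c:9]1[o:1][n:6][c:4](-[c:3]2ccc(C3CC3)cc2)[o:7]1>>O=[C:9]=[O:1].c1c[c:3]([N:6]=[C:4]=[O:7])ccc1C1CC1`, C3-N6 forms, C3-C4 breaks, N6-O1 breaks and C9-O7 breaks. As drawn, from left to right, this step is a loss of carbon dioxide from a dioxazolone to an isocyanate (the Lossen type).

Left side, one molecule: the dioxazolone `O=[c:9]1[o:1][n:6][c:4](-[c:3]2ccc(C3CC3)cc2)[o:7]1`. Its five-membered ring holds two carbons, two oxygens and one nitrogen. By label, C9 carries the unlabelled carbonyl oxygen outside the ring and is bonded to O1 and O7. O1 is bonded to N6, N6 is double-bonded to C4, and C4 closes the ring through O7. Outside the ring, C4 is bonded to C3, a carbon of a benzene ring, and the ring carbon para to C3 carries a cyclopropyl group.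

Right side, two molecules: carbon dioxide `O=[C:9]=[O:1]` and the isocyanate `[O:7]=[C:4]=[N:6][c:3]1ccc(C2CC2)cc1`. C3 passes from C4 to N6, which puts nitrogen on the benzene ring. The five-membered ring opens at two places, and C9 leaves with O1 and the unlabelled oxygen. C4-O7 rises to a double bond. O1-C9 rises to a double bond.

Now the neighbours of the reacting atoms. N6 starts between O1 and C4 and ends between C3 and C4. C4 starts with three neighbours, C3, N6 and O7, and ends with two, N6 and O7. O7 starts between C4 and C9 and ends terminal on C4. O1 starts between N6 and C9 and ends terminal on C9.

One set of geometries, optimised at B3LYP-D3(BJ)/def2-SVP, serves both levels; electronic energies in the gas phase are used throughout; reaction energies are differences between the separate, relaxed molecules of the two sides. At M06-2X/def2-TZVP this step's reaction energy is -38.4 kcal/mol; at ωB97M-V/def2-TZVP it is -36.9 kcal/mol: the reaction energy shifts by +1.5 kcal/mol. Among the 256 steps counted for this class, the median shift is +1.6 kcal/mol, with eight of ten between +1.4 kcal/mol and +1.9 kcal/mol; this step is among those counted and lies inside that span. With a further step of this class in hand, the class's rule gives its reaction energy at ωB97M-V/def2-TZVP as the one at M06-2X/def2-TZVP plus 1.6 kcal/mol; the margin is 0.3 kcal/mol, as far as that span reaches from the median; it is the shift's spread that the margin measures: how near either level comes to the true value is another matter. Worked on this step, -38.4 kcal/mol plus 1.6 kcal/mol makes -36.8 kcal/mol, where ωB97M-V/def2-TZVP gives -36.9 kcal/mol, 0.1 kcal/mol away, inside the margin.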